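Let us start with what the forecaster had on the board and what it lacked. The forecaster saw the structures, the bonds that change, the level, the medium and the question, and it saw no number of the calculation. So we write up the same starting point, the step as drawn: `C[CH:5]=[N+:9]=[N-:1].C1C[CH:6]=[C:3](C2OCCO2)C1>>C[C@H:5]1[N:9]=[N:1][C@:3]2(C3OCCO3)CCC[C@H:6]12`.

As drawn, from left to right, this step is a 1,3-dipolar cycloaddition of a diazo compound to an alkene. Partner A is `C[CH:5]=[N+:9]=[N-:1]`, which bears N1, C5 and N9, and partner B is `[CH:6]1=[C:3](C2OCCO2)CCC1`, which bears C3 and C6.

Let us walk along the structures before anything else. Partner A is a chain of three atoms, C5, N9 and N1, with a methyl group on C5, a formal plus charge on N9 and a formal minus charge on N1. Partner B is a ring of five carbons with one double bond, C6-C3. C6 carries a hydrogen, and C3 carries the acetal group, itself a ring of five atoms with two oxygens in it. In the drawn product C5 is joined to C6 and N1 is joined to C3, so a new ring closes through C5, N9, N1, C3 and C6. Two bonds form, C5-C6 and N1-C3. As drawn, C5-N9 drops to a single bond, and C6-C3 drops to a single bond.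

What can one say from this alone? The forecaster judged the alkene to be essentially unactivated. It reasoned that bringing two molecules together should add an entropy penalty on top of the electronic climb. From those two thoughts the forecaster inferred a figure for the barrier in free energy. The forecaster reasoned that two new bonds at the expense of two pi bonds should make the reaction strongly exergonic. It concluded that the transition state should come early. It expected both new bonds to be still long there. The forecaster thought the acetal group on C3 would push N1 away, and it expected N1-C3 to stay the longer of the two.

Now the optimised structure of the saddle point. It carries a single imaginary frequency of 440i cm-1, and the path has a single stage.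

We take the two new contacts one at a time, beginning on the methyl-bearing end of the chain. In the calculation the saddle point has a C5-C6 distance of 2.25 Å at the transition state. The forecast of 2.20 Å for C5-C6 turned out 0.05 Å too short, which counts as a hit. At the acetal-bearing carbon we find an N1-C3 distance of 2.35 Å. The forecast of 2.50 Å for N1-C3 turned out 0.15 Å too long, which counts as a hit. The path closes with a C5-C6 distance of 1.54 Å at the product end of the path and an N1-C3 distance of 1.49 Å.

How far have the bonds come at the saddle point? For that question we need a scale, and by bond order is meant the Wiberg bond order in the IAO basis, by charge the IAO charge, at B3LYP-D3(BJ)/def2-SVP. The computed structure has C5-C6 with a bond order of 0.33 at the transition state and N1-C3 with a bond order of 0.24. The other three bonds of the reacting ring come with C5-N9 with a bond order of 1.29, C6-C3 with a bond order of 1.54 and N9-N1 with a bond order of 2.27. C5-C6 has covered 33% of the way to its product bond order, and N1-C3 has covered 25% of the way to its product bond order. On average the two forming bonds stand at 29% of their change in bond order. The blind forecast that the transition state would be early holds: the saddle point is early.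

What about charge across the two partners? Partner A has given up 0.09 e of charge at the transition state, and partner B has taken up 0.09 e of charge at the transition state. Within the chain we set C5 with a charge of -0.23 e at the reactant end of the path beside C5 with a charge of -0.12 e at the transition state. The other end of the chain offers N1 with a charge of -0.18 e at the reactant end of the path beside N1 with a charge of -0.12 e at the transition state.

Energy has waited until the geometry was on the board. We need one convention here: unless the sentence names something else, read every energy as free energy (harmonic, 1 M) at ωB97M-V/def2-TZVP on geometries from B3LYP-D3(BJ)/def2-SVP in the gas phase and every barrier as measured from the separated molecules. Across the whole step the calculation has a reaction energy that comes to -28.9 kcal/mol between the separate, relaxed molecules of the two sides, in free energy (harmonic, 1 M) at ωB97M-V/def2-TZVP//B3LYP-D3(BJ)/def2-SVP in the gas phase.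

Next comes the cost of reaching the saddle point, split by partner. The 16.5 kcal/mol of electronic energy to distort partner A, the 8.4 kcal/mol of electronic energy to distort partner B and the electronic interaction energy of -17.5 kcal/mol between them add up to the barrier of 7.4 kcal/mol in electronic energy above the separated molecules at B3LYP-D3(BJ)/def2-SVP in the gas phase. The electronic distortion energy of partner B at B3LYP-D3(BJ)/def2-SVP in the gas phase, 8.4 kcal/mol, is smaller than that of partner A, 16.5 kcal/mol.

Now the barrier itself: the computed path has a barrier that comes to 24.6 kcal/mol above the separated molecules, in free energy (harmonic, 1 M) at ωB97M-V/def2-TZVP//B3LYP-D3(BJ)/def2-SVP in the gas phase. The blind forecast of 26.0 kcal/mol for the barrier in free energy (harmonic, 1 M) above the separated molecules at ωB97M-V/def2-TZVP//B3LYP-D3(BJ)/def2-SVP in the gas phase turned out 1.4 kcal/mol too high, which counts as a hit.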